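`FC(F)(F)/C=C(Cl)/[CH:8]=[CH:9]\[CH:5]=[CH:2]/[CH3:3]`

C3 is the carbon of a methyl group on C2, and it carries H3. C8 is bonded to C9 and to a chlorine-bearing alkene carbon, and the other carbon of that alkene holds the trifluoromethyl group. Between these two ends lie the double bonds joining C2 to C5 and C9 to C8. The reaction as drawn is `FC(F)(F)/C=C(Cl)/[CH:8]=[CH:9]\[CH:5]=[CH:2]/[CH3:3]>>FC(F)(F)/C=C(\Cl)[CH2:8]/[CH:9]=[CH:5]\[CH:2]=[CH2:3]`. The H3-C3 bond breaks and the H3-C8 bond forms. C3-C2 rises to a double bond, C2-C5 drops to a single bond, C5-C9 rises to a double bond and C9-C8 drops to a single bond.

As drawn, from left to right, this step is a [1,5]-sigmatropic hydrogen shift.

The forecaster reasoned that the reactant carried one continuous conjugated triene that ran out to the chlorine-bearing alkene. The forecaster argued that the newly saturated C8 would cut that alkene off and cost conjugation energy. The step should therefore be endothermic, and the transition state should be late. The forecaster pictured a concerted pericyclic process with the hydrogen shared between the two carbons at the saddle point. H3-C3 and H3-C8 would then change in the same motion. No intermediate was expected, and a single transition state should give a path of one stage. The forecaster concluded that the lost conjugation would add somewhat to the barrier.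

The bond orders are of Wiberg's kind, in the IAO basis. What follows is electronic energy at B3LYP-D3(BJ)/def2-SVP in the gas phase wherever nothing else is named, with each barrier counted from the minimum at the reactant end of the path. The calculated path is followed here through H3-C8 and H3-C3. 1% into the stretch of the path in which the bonds change, the electronic energy at B3LYP-D3(BJ)/def2-SVP in the gas phase stands at 15.6 kcal/mol above the minimum at the reactant end of the path; H3-C8 is 2.09 Å long (bond order 0.04), H3-C3 is 1.11 Å long (0.90).

Where does the transition state lie? The transition state lies at 52% of the stretch of the path in which the bonds change. As for its position, the blind forecast that the transition state would be late does not hold: judged by how far the bond changes have come at the transition state, 49% on average (under 40% early, over 60% late), the transition state is central; the per cent of the stretch says where it lies on the way, which is another measure. How far along are the two bonds to H3 at that point? H3-C3 and H3-C8 are about equally far along at the transition state. On the sequence of the bond changes, the blind forecast that the two bonds would change together along the path holds: along the path H3-C3 and H3-C8 change together. The forecast that the path would run in one stage holds: the path runs in one stage.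

How high is the pass? The calculation gives a barrier of 37.5 kcal/mol in electronic energy above the minimum at the reactant end of the path at ωB97M-V/def2-TZVP//B3LYP-D3(BJ)/def2-SVP in the gas phase. On the path itself the saddle point stands at a barrier of 34.7 kcal/mol in electronic energy above the minimum at the reactant end of the path at B3LYP-D3(BJ)/def2-SVP in the gas phase. The blind forecast of 37.0 kcal/mol for the barrier in electronic energy above the minimum at the reactant end of the path at B3LYP-D3(BJ)/def2-SVP in the gas phase lies 2.3 kcal/mol over the calculated value.

Beyond the saddle point, attention returns to H3-C8 and H3-C3. 98% into the stretch of the path in which the bonds change, the electronic energy at B3LYP-D3(BJ)/def2-SVP in the gas phase stands at 15.4 kcal/mol above the minimum at the reactant end of the path; H3-C8 is 1.11 Å long (bond order 0.86), H3-C3 is 2.04 Å long (0.05). At 98% of that stretch the path is not yet at its end: the energy there lies 11.5 kcal/mol above the minimum at the product end of the path. The step has a reaction energy in electronic energy between the minima at the two ends of the path at B3LYP-D3(BJ)/def2-SVP in the gas phase that comes to 3.9 kcal/mol.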